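`O=[S@@:7]1[CH2:6][CH:1]=[CH:9][C@H:2](C(F)(F)F)[O:8]1`

The reactant is a six-membered ring of S7, C6, C1, C9, C2 and O8. S7 carries an exocyclic oxygen and is bonded to two ring neighbours, the methylene carbon C6 and the ring oxygen O8. O8 is bonded to C2, a ring carbon that bears the trifluoromethyl group and one hydrogen. C1 and C9 are joined by the ring's double bond, with C1 next to the methylene carbon and C9 next to the carbon that bears the trifluoromethyl group. The ring has one stereocentre at S7 and one at C2. The sulfur and the ring oxygen form one unit, O8-S7, held to a chain of four carbons at its two ends by C6-S7 and C2-O8.

The step as drawn is `O=[S@@:7]1[CH2:6][CH:1]=[CH:9][C@H:2](C(F)(F)F)[O:8]1>>O=[S:7]=[O:8].FC(F)(F)/[CH:2]=[CH:9]\[CH:1]=[CH2:6]`. The step drawn here, read from left to right, is a retro-hetero-Diels-Alder loss of sulfur dioxide from a sultine to a diene. C6-S7 and C2-O8 break. The four carbons C6, C1, C9 and C2 end up in an open chain that keeps the trifluoromethyl group on C2, and S7 ends up with two oxygens and no carbon. The exocyclic oxygen stays on S7 in the drawing. C6-C1 rises to a double bond. C9-C2 rises to a double bond. C1-C9 drops to a single bond. O8-S7 rises to a double bond.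

Bond orders are Wiberg bond orders in the IAO basis. Barriers are counted from the minimum at the reactant end of the path; unless something else is named they are given in electronic energy, in the gas phase, at B3LYP-D3(BJ)/def2-SVP. The atoms to look at are C6, S7, C2 and O8, the ends of the two bonds that break: at 2% of the stretch of the path in which the bonds change the electronic energy at B3LYP-D3(BJ)/def2-SVP in the gas phase is 3.9 kcal/mol above the minimum at the reactant end of the path, with C6-S7 at 2.02 Å (bond order 0.75), C2-O8 at 1.45 Å (0.92). Where does the transition state lie? The transition state comes at 43% of the stretch of the path in which the bonds change. How high does it stand? In the calculation the climb comes out as a 25.0 kcal/mol barrier in electronic energy above the minimum at the reactant end of the path at B3LYP-D3(BJ)/def2-SVP in the gas phase. Beside it stands a 32.4 kcal/mol barrier in electronic energy above the minimum at the reactant end of the path at ωB97M-V/def2-TZVP//B3LYP-D3(BJ)/def2-SVP in the gas phase. How far have C6-S7 and C2-O8 changed at that point? The two breaking bonds have made 57% of their change in bond order at the transition state, on average: by that measure (under 40% early, over 60% late) it is central; where it lies on the way, in per cent of the stretch, is another measure. Along the path the bonds change in one stage.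

The bonds to read again are C6-S7 and C2-O8: at 76% of the stretch of the path in which the bonds change the electronic energy at B3LYP-D3(BJ)/def2-SVP in the gas phase is 18.2 kcal/mol above the minimum at the reactant end of the path, with C6-S7 at 2.64 Å (bond order 0.14), C2-O8 at 2.35 Å (0.09). The point at 76% of that stretch is not the path's end: its energy stands 9.2 kcal/mol above the minimum at the product end of the path. The step carries a 9.0 kcal/mol reaction energy in electronic energy between the minima at the two ends of the path at B3LYP-D3(BJ)/def2-SVP in the gas phase.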